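`CO[c:7]1[cH:8][cH:1]o[cH:5]1.C[N:3]=[O:4]`

Look at the two structures with me, and begin where the forecaster began. The forecaster thought that the furan ring would give its four-carbon pi system through its two alpha carbons, and that the nitrogen-oxygen double bond would be the two-atom partner. What did it make of the methoxy group? The forecaster reasoned that a donor on C7 would push electron density onto the neighbouring C5, so C5 should be the nucleophilic end of the ring. The forecaster judged that the nitrogen would be the electrophilic end of the nitroso group. It therefore expected C5-N3 to be the more developed of the two new bonds at the saddle point, and it expected C1-O4 to stay long. And the barrier? The forecaster argued that a reactive nitroso partner and the donor group should help, while it thought that breaking up the furan pi system and bringing two molecules into one would cost free energy. With one bond developed and the other just starting, the forecaster concluded that the transition state would be central.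

Now to names, so that you can follow what comes: partner A is `CO[c:7]1[cH:8][cH:1]o[cH:5]1`, which bears C1, C5, C7 and C8, and partner B is `C[N:3]=[O:4]`, which bears N3 and O4. On the drawn structures, C5-N3 forms and C1-O4 forms, and the ring oxygen of the furan ends up as a bridge in the bicyclic product. The reacting atoms make a ring of six atoms at the transition state, and the arrangement is endo.

How close have the partners come at the saddle point? The optimised structure has C5-N3 measuring 1.70 Å at the transition state. For this distance, the forecast of 1.95 Å for C5-N3 was 0.25 Å too long. Across the ring you find C1-O4 measuring 2.15 Å. The forecast of 2.50 Å for C1-O4 was 0.35 Å too long.

Lengths are one view; bond orders are another. A word on definitions before we use them: the bond orders are of Wiberg's kind, in the IAO basis and the charges are IAO charges, at B3LYP-D3(BJ)/def2-SVP. In these terms, C5-N3 has made 71% of its change in bond order at the transition state, and C1-O4 has made 33% of its change in bond order. Where does that put the saddle point along the way? In the calculation, on average the two forming bonds stand at 52% of their change in bond order. On the position of the saddle point, the blind forecast that the transition state would be central holds: this is a central transition state.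

What remains is the height. Note the convention: what follows is free energy (low modes after Grimme, 1 atm) at ωB97M-V/def2-TZVP on geometries from B3LYP-D3(BJ)/def2-SVP in the gas phase wherever nothing else is named, with each barrier counted from the separated molecules. The climb from the two partners to the saddle point appears as a barrier in free energy (low modes after Grimme, 1 atm) above the separated molecules at ωB97M-V/def2-TZVP//B3LYP-D3(BJ)/def2-SVP in the gas phase that comes to 31.2 kcal/mol. Against this value, the blind forecast of 23.0 kcal/mol for the barrier in free energy (low modes after Grimme, 1 atm) above the separated molecules at ωB97M-V/def2-TZVP//B3LYP-D3(BJ)/def2-SVP in the gas phase was 8.2 kcal/mol too low.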